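Student: What happens to this cation, and how far does its barrier depend on the kind of calculation?

Tutor: Start from the reaction as drawn, with the groups at its reacting atoms: `F/[CH:1]=[C:9](\c1ccccc1)[CH+:5][CH:3]=[CH2:2]>>F[C@@H:1]1[CH2:2][CH+:3][CH:5]=[C:9]1c1ccccc1`. As drawn, from left to right, this step is a 4 pi electrocyclic ring closure of a pentadienyl cation. Read the reactant along its open chain of five carbons, C1, C9, C5, C3 and C2. C1 stands at one end of the chain and carries one fluorine and one hydrogen. It is double-bonded to C9. C9 carries the phenyl group and no hydrogen, and a single bond joins it to C5. C5 carries one hydrogen and the formal positive charge, and it stands between the two drawn double bonds. C3 carries one hydrogen, is single-bonded to C5 and is double-bonded to C2. C2 is the methylene end of the chain, with two hydrogens.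

Now compare the two drawings. The two chain ends, C1 and C2, are joined in the product, and C2-C1 is the one new bond of the step. C2-C3 drops to a single bond, and C9-C1 drops to a single bond. The product has a five-membered ring of carbons, with the phenyl group attached to it. In that ring C1 bears the fluorine and one hydrogen and is a stereocentre, drawn with one defined configuration. C2 is now a ring methylene, C3 bears the formal positive charge, and the drawn ring double bond runs between C5 and C9, the carbon with the phenyl group.

Electronic energies in the gas phase, barriers from the reactant at its lowest located minimum; both levels on geometries from B3LYP-D3(BJ)/def2-SVP. Between B3LYP-D3(BJ)/def2-SVP and B3LYP-D3(BJ)/def2-TZVP this step's barrier moves by +0.2 kcal/mol: from 8.1 kcal/mol to 8.3 kcal/mol. Eight of ten of the 188 steps of its class computed alike show a move between -0.8 kcal/mol and +0.4 kcal/mol, with a median of 0.0 kcal/mol: this step lies inside that span. The class's median move, 0.0 kcal/mol, is small: what counts on a next step of this class computed alike is the allowance: the barrier at B3LYP-D3(BJ)/def2-SVP with the median added came within 0.8 kcal/mol of the barrier at B3LYP-D3(BJ)/def2-TZVP in eight of ten or more of these steps. For this step too the sum came within the allowance: 8.1 kcal/mol, 0.2 kcal/mol from its barrier at B3LYP-D3(BJ)/def2-TZVP; taken as it is, the barrier at B3LYP-D3(BJ)/def2-SVP misses that at B3LYP-D3(BJ)/def2-TZVP by 0.2 kcal/mol; this step is one of the 188 steps counted.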